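`Oc1c2nc(-c3ccccn3)ccc2c(Br)c[c:2]1[Br:4].[Cu:1]<-1(<-[n]2ccc(cc2-c2cc(C(C)(C)C)cc[n]12)C(C)(C)C)[N:3]1CCCC1=O>>[Cu:1]<-1([c:2]2c(c3nc(-c4ncccc4)ccc3c(c2)Br)O)(<-[n]2ccc(C(C)(C)C)cc2-c2[n]1ccc(C(C)(C)C)c2)([Br:4])[N:3]1CCCC1=O`

As the drawing has it, Cu1-C2 and Cu1-Br4 form, and C2-Br4 breaks. The step is the cleavage of an aryl-halogen bond at a neutral copper complex, an oxidative addition. In the starting complex Cu1 holds di-tert-butylbipyridine and a deprotonated pyrrolidinone. The pyrrolidinone holds Cu1 through its ring nitrogen N3, and its carbonyl group sits on the neighbouring ring carbon. The aryl halide is a quinoline carrying a hydroxyl group on the carbon beside C2, a further bromine on the same ring and a pyridyl group on the ring that holds the quinoline nitrogen. OrbMol v2 (a neural network potential) produced energies and coordinates. At the start the two drawn molecules lie together as a single complex. At the start the aryl halide lies beside the complex and is not bound to Cu1, so the barrier holds its whole approach. All three points were treated as singlets.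

The forecaster was given the structures, the type of step, the method and a remark on the start, and no number. The forecaster judged the bipyridine and the amidate nitrogen N3 a fairly strong donor set, helped a little by the tert-butyl groups, yet it reasoned that copper gave up its filled d electrons reluctantly, and it expected an uphill step with a late saddle point. It also reasoned that the electron-poor fused ring system, with its further bromine and pyridyl group, helped the metal push electrons into the C2-Br4 antibonding orbital and stabilised the growing negative charge on the arene. The forecaster judged that the hydroxyl group cut both ways: it added some crowding and donation, but a hydrogen bond to the amidate in the starting minimum lowered the reference energy and, being strained at the saddle point, raised the barrier. It noted that the reference was a bound encounter complex, with no entropy cost included in the climb. It judged the product a crowded species that suited the metal poorly, with the strong copper-aryl bond and the amidate compensating in part, and it placed that product moderately above the start. Finally, it expected Cu1-C2 almost formed at the saddle point and C2-Br4 stretched only part of the way.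

OrbMol v2 aims to copy ωB97M-V/def2-TZVPD; a small network trained at that level on like steps corrected the electronic energies. The electronic energies hold no zero-point energy. Barriers are counted from the starting minimum, in gas-phase electronic energy. The path opens with a climb of 36.0 kcal/mol to the saddle point. A single conformer and arrangement of the partners was followed, and a lower one is not ruled out. The forecast of 24.0 kcal/mol for the barrier lay 12.0 kcal/mol too low. The step ends 27.7 kcal/mol above its start, leaving a barrier of 8.3 kcal/mol for the way back. For end minus start the guess stood at 9.0 kcal/mol, 18.7 kcal/mol too low.

The end structure carries on Cu1 the aryl carbon C2, the bromine Br4, the amidate nitrogen N3 and both bipyridine nitrogens, while the hydroxyl group stays on its ring carbon. C2-Br4 passes from 1.89 Å in the first minimum to 2.27 Å at the saddle point and to 2.94 Å in the second minimum. The guess for C2-Br4 at the saddle point, 2.26 Å, came out 0.01 Å too short. At the transition state Cu1-C2 is 2.04 Å, in the second minimum 1.90 Å. On Cu1-C2 at the transition state the forecaster said 2.00 Å, which is 0.04 Å too short. Cu1-Br4 goes from 2.36 Å at the saddle to 2.31 Å in the second minimum. The angle C2-Cu1-Br4 runs from 62° at the saddle point to 88° in the second minimum. The angle N3-Cu1-C2 is 89° in the transition structure and 82° in the second minimum. At the saddle point Cu1-N3 is 1.96 Å, in the second minimum 1.88 Å. Only this one step of the cycle was calculated. One nitrogen of the chelating ligand is held only loosely by copper once this step has ended.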